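Both reactants carry the same reacting core. In `C=C(N)[C:6](=O)[C:9](=[O:3])[NH:1]O` the nitrogen N1, which bears a hydroxyl group, is bonded to the acyl carbon C9, and C9 is bonded to the ketone carbon C6. Between reactant and products N1-C9 breaks, C9-C6 breaks and N1-C6 forms, and C9 departs with O3 as carbon monoxide, `[C-:9]#[O+:3]`, beside `C=C(N)[C:6](=O)[NH:1]O`. At the saddle point N1, C6 and C9 form a ring of three atoms. The one change sits on C6, an atom that takes part in two of the changing bonds: the 1-aminovinyl group of `C=C(N)[C:6](=O)[C:9](=[O:3])[NH:1]O` is replaced by the vinyl group of `C=C[C:6](=O)[C:9](=[O:3])[NH:1]O`. The amino group itself stands on the alkene carbon next to C6.

The forecaster pictured the nitrogen as adding to the ketone carbon while carbon monoxide is pushed out. The forecaster reasoned that the barrier should depend on how readily C6 accepts that nitrogen. The amino group was mistakenly expected to donate through the alkene into the ketone (it is cross-conjugated with the ketone and donates to the terminal alkene carbon instead), and the forecaster thought that the supposed donation into the ketone would stabilise the reactant. That stabilisation should be given up at the saddle point, in the forecaster's view, since C6 would turn toward a tetrahedral centre. Both effects were expected to disadvantage the 1-aminovinyl member.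

On the energies, barriers are counted from the reactant as the data set optimised it on its own; unless something else is named they are given in electronic energy, in the gas phase, at B3LYP-D3/TZVP. The energies are the RGD1 data set's own, at B3LYP-D3/TZVP; the set assigned each saddle point to its reaction with a trained classifier and reports no path followed from any of them at a DFT level; bond orders and charges are ours, at B3LYP-D3(BJ)/def2-SVP on the data set's geometries. On the two barriers: the barrier in electronic energy at B3LYP-D3/TZVP in the gas phase (above the reactant as the data set optimised it on its own) of the 1-aminovinyl member and that of the vinyl member lie 0.7 kcal/mol apart, which counts as about the same. On which member has the advantage: the blind forecast that the vinyl member would have the lower barrier does not hold: the barrier in electronic energy at B3LYP-D3/TZVP in the gas phase (above the reactant as the data set optimised it on its own) for the vinyl member, 63.2 kcal/mol, and that for the 1-aminovinyl member, 62.5 kcal/mol, are about the same.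

The transition states come next, bond by bond. For what follows, by bond order is meant the Wiberg bond order in the IAO basis, at B3LYP-D3(BJ)/def2-SVP on the data set's geometries. The ring of the 1-aminovinyl member shows 1.66 Å for N1-C6 and 1.61 Å for C9-C6 and 1.81 Å for N1-C9 at the transition state of the 1-aminovinyl member. The ring of the vinyl member shows 1.69 Å for N1-C6 and 1.57 Å for C9-C6 and 1.84 Å for N1-C9 at the transition state of the vinyl member. The varied group stands on C6. The bond to ask about is C9-C6, which ties that carbon to the departing carbon monoxide: C9-C6 at the transition state of the 1-aminovinyl member, 1.61 Å, is longer than that bond at the transition state of the vinyl member, 1.57 Å. In terms of bond order, the share of its change in bond order that C9-C6 has made at the transition state of the vinyl member, 11%, is smaller than that at the transition state of the 1-aminovinyl member, 18%. For the two bonds to nitrogen, the two members are about the same in the N1-C6 distance, the share of its change in bond order that N1-C6 has made and the share of its change in bond order that N1-C9 has made, all at the transition state. Within the 1-aminovinyl member, N1-C6 is further along than C9-C6 at the transition state of the 1-aminovinyl member, and at the transition state of the 1-aminovinyl member, N1-C9 is further along than C9-C6. Within the vinyl member, N1-C6 is further along than C9-C6 at the transition state of the vinyl member, and N1-C9 is further along than C9-C6 at the transition state of the vinyl member. On the position of the saddle point between the two sides, the transition state is central in both members. For the two product sides, the reaction energy in electronic energy at B3LYP-D3/TZVP in the gas phase (between the molecules of the two sides, each as the data set optimised it on its own) for the vinyl member, 6.4 kcal/mol, is higher than that for the 1-aminovinyl member, 5.1 kcal/mol.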